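Begin with what the drawing can vouch for: `CCC[C:2]#[N+:7][S-:9].C1C[C:6](=[O:8])CCO1>>CCC[C:2]1=[N:7][S:9][C:6]2(CCOCC2)[O:8]1`. On the left, C2 carries a propyl chain and is triple-bonded to N7, and S9 sits at the end of that chain of atoms, bonded to N7 alone. The other molecule is a six-membered ring with one ether oxygen and one carbonyl group opposite each other. C6 is the carbonyl carbon, with a methylene group on each side, and O8 is its oxygen. Partner A is `CCC[C:2]#[N+:7][S-:9]`, which bears C2, N7 and S9, and partner B is `[O:8]=[C:6]1CCOCC1`, which bears C6 and O8. The step drawn here, read from left to right, is a 1,3-dipolar cycloaddition of a nitrile sulfide to a carbonyl group.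

The product, `CCC[C:2]1=[N:7][S:9][C:6]2(CCOCC2)[O:8]1`, settles what has to change. Two bonds form: C2-O8 and S9-C6. C2-N7 is drawn triple on the left and double on the right, and O8-C6 drops to a single bond. The drawing leaves the rest open. How many stages does the path have? In the calculation, the path has a single stage.

What, then, does the saddle point look like? The optimised structure has C2-O8 at 1.98 Å and S9-C6 at 2.53 Å at the transition state. Compare C2-O8 measuring 1.36 Å at the product end of the path and S9-C6 measuring 1.88 Å.

Distances alone leave a question: how much bond is present at those separations? Charges are IAO charges and bond orders are Wiberg bond orders in the IAO basis, at B3LYP-D3(BJ)/def2-SVP. C2-O8 has made 28% of its change in bond order at the transition state, and S9-C6 has made 40% of its change in bond order. On average the two forming bonds stand at 34% of their change in bond order. This is an early transition state. And the two bonds that lose order? The same structure has a C2-N7 bond order of 2.26 at the transition state and an O8-C6 bond order of 1.49.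

Which partner gives electrons? On partner A, S9 carries -0.16 e on S9 at the reactant end of the path and -0.04 e on S9 at the transition state. On partner B, C6 carries 0.39 e on C6 at the reactant end of the path and 0.31 e on C6 at the transition state.

Only now come the energies. Unless something else is named, barriers are counted from the complex of the two partners and given in free energy (low modes after Grimme, 1 M), in the gas phase, at ωB97M-V/def2-TZVP//B3LYP-D3(BJ)/def2-SVP. How high is the climb? The calculation gives a 16.1 kcal/mol barrier at ωB97M-V/def2-TZVP//B3LYP-D3(BJ)/def2-SVP in the gas phase, in free energy (low modes after Grimme, 1 M), above the complex of the two partners.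

What does it cost to bend each partner into shape, and what comes back once they interact? The electronic distortion energy of partner B at B3LYP-D3(BJ)/def2-SVP in the gas phase, 10.0 kcal/mol, is smaller than that of partner A, 19.2 kcal/mol. The 19.2 kcal/mol of electronic energy to distort partner A, the 10.0 kcal/mol of electronic energy to distort partner B and the electronic interaction energy of -26.9 kcal/mol between them add up to the barrier of 2.3 kcal/mol in electronic energy above the separated molecules at B3LYP-D3(BJ)/def2-SVP in the gas phase.

Where does the step end? The computed path closes with a -26.1 kcal/mol reaction energy at ωB97M-V/def2-TZVP//B3LYP-D3(BJ)/def2-SVP in the gas phase, in free energy (low modes after Grimme, 1 M), between the minima at the two ends of the path.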